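Each reactant is a five-membered ring closed through a sulfone sulfur: `CC(=O)OC[C:8]1=[CH:2][C@H:5](C)[S:9](=O)(=O)[CH2:6]1` in the acetoxymethyl member and `C[C@@H:5]1[CH:2]=[C:8](c2cccc(F)c2)[CH2:6][S:9]1(=O)=O` in the 3-fluorophenyl member. The ring runs through C8, C2, C5, S9 and C6, with a double bond between C2 and C8 and a methyl group on C5. C5-S9 and C6-S9 break, and sulfur dioxide `O=S=O` leaves. C5-C2 and C8-C6 rise to double bonds and C2-C8 drops to a single bond, which gives the diene `[CH2:6]=[C:8](/[CH:2]=[CH:5]/C)COC(C)=O` in the acetoxymethyl member and `[CH2:6]=[C:8](/[CH:2]=[CH:5]/C)c1cccc(F)c1` in the other. The varied group stands on C8, which is bonded to C6 and has no bond to sulfur. The acetoxymethyl group is attached there through a methylene carbon, the 3-fluorophenyl group through a carbon of its ring.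

The forecaster reasoned that the aryl ring would stay conjugated with the double bond in reactant and product, and it expected much of that effect to cancel. The forecaster pictured a transition state with more delocalized character than the ring alkene. An aryl ring on C8 would accept some of it, and that should lower the barrier. The forecaster thought that the acetoxymethyl group could not conjugate with the diene and would neither help nor hinder the extrusion. The forecaster expected the aryl member to have the lower barrier by a small gap.

What follows is electronic energy at ωB97M-V/def2-TZVP on geometries from B3LYP-D3(BJ)/def2-SVP in the gas phase wherever nothing else is named, with each barrier counted from the reactant at its lowest located minimum. On the direction of the effect, the blind forecast that the 3-fluorophenyl member would have the lower barrier does not hold: the barrier in electronic energy above the reactant at its lowest located minimum at ωB97M-V/def2-TZVP//B3LYP-D3(BJ)/def2-SVP in the gas phase for the acetoxymethyl member, 30.7 kcal/mol, is lower than that for the 3-fluorophenyl member, 32.3 kcal/mol. The blind forecast of 1.3 kcal/mol for the gap by which the 3-fluorophenyl member would lie below the other, both barriers taken in electronic energy above the reactant at its lowest located minimum at ωB97M-V/def2-TZVP//B3LYP-D3(BJ)/def2-SVP in the gas phase, came out 2.9 kcal/mol too large. Going from one member to the other, the barrier in electronic energy above the reactant at its lowest located minimum at ωB97M-V/def2-TZVP//B3LYP-D3(BJ)/def2-SVP in the gas phase of the 3-fluorophenyl member lies 1.6 kcal/mol above that of the acetoxymethyl member.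

Now the transition state of each member. The bond orders are of Wiberg's kind, in the IAO basis, at B3LYP-D3(BJ)/def2-SVP. C6 is the neighbour of C8, and the next bond to ask about is C6-S9. The share of its change in bond order that C6-S9 has made at the transition state of the acetoxymethyl member, 47%, is larger than that at the transition state of the 3-fluorophenyl member, 38%. Across the ring sits C5 with its methyl group. The two members are about the same in the mean share of their change in bond order that the two breaking bonds have made and the share of its change in bond order that C5-S9 has made, all at the transition state. At the transition state of the 3-fluorophenyl member, C5-S9 is further along than C6-S9. On how evenly the two bonds break, the synchronicity at the transition state of the acetoxymethyl member, 0.87, is larger than that at the transition state of the 3-fluorophenyl member, 0.74. Along the path, the transition state is central in both members. The step ends in the separated diene and sulfur dioxide, where the reaction energy in electronic energy between the separate, relaxed molecules of the two sides at ωB97M-V/def2-TZVP//B3LYP-D3(BJ)/def2-SVP in the gas phase for the acetoxymethyl member, 17.7 kcal/mol, and that for the 3-fluorophenyl member, 18.0 kcal/mol, are about the same. A last comparison concerns the barriers themselves: the barrier in electronic energy above the reactant at its lowest located minimum at B3LYP-D3(BJ)/def2-SVP in the gas phase for the 3-fluorophenyl member, 19.4 kcal/mol, is higher than that for the acetoxymethyl member, 16.2 kcal/mol.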